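Read from the structures as drawn, the diene `Cl/[CH:9]=[CH:5]\[CH:2]=[CH2:8]` carries a chlorine on C9 at one end of its four-carbon chain, while the other end, C8, is an unsubstituted methylene. The partner `O=C1C=CC(=O)[CH:4]=[C:1]1Br` is a six-membered ring with two carbonyl groups; its reacting double bond C1-C4 bears a bromine on C1 and a hydrogen on C4, and each of these two carbons stands next to one of the carbonyl carbons. In the product `O=C1C=CC(=O)[C@H:4]2[C@H:9](Cl)[CH:5]=[CH:2][CH2:8][C@@:1]12Br` two bonds are new: C8-C1 forms and C9-C4 forms, so the bromine-bearing carbon is joined to the methylene end and the chlorine-bearing carbon to C4. Within the diene, C8-C2 drops to a single bond, C5-C9 drops to a single bond, and C2-C5 rises to a double bond. In the other partner, C1-C4 drops to a single bond.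

At the saddle point the reacting atoms form a ring of six atoms, and its shape is endo. The saddle point and the minima on both sides were optimised at B3LYP-D3(BJ)/def2-SVP in the gas phase; every other level discussed below is a single point on those geometries.

How high is the barrier of this step, and how does the number depend on the level that is named with it? A convention is needed at this point: unless something else is named, an energy here is an electronic energy at B3LYP-D3(BJ)/def2-SVP in the gas phase, and a barrier is counted from the separated molecules. The optimisation level yields a barrier in electronic energy above the separated molecules at B3LYP-D3(BJ)/def2-SVP in the gas phase that comes to 13.6 kcal/mol. For the step as a whole it yields a reaction energy in electronic energy between the separate, relaxed molecules of the two sides at B3LYP-D3(BJ)/def2-SVP in the gas phase that comes to -41.8 kcal/mol.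

The same functional family with another basis set comes next. With the dispersion term kept, the single points give a barrier in electronic energy above the separated molecules at B3LYP-D3(BJ)/6-31G(d)//B3LYP-D3(BJ)/def2-SVP in the gas phase that comes to 14.1 kcal/mol. Set against the optimisation level, in electronic energy in the gas phase, the change from B3LYP-D3(BJ)/def2-SVP to B3LYP-D3(BJ)/6-31G(d)//B3LYP-D3(BJ)/def2-SVP moves the barrier, counted from the separated molecules, by 0.5 kcal/mol, which counts as about the same. The companion level that omits this term gives a barrier in electronic energy above the separated molecules at B3LYP/6-31G(d)//B3LYP-D3(BJ)/def2-SVP in the gas phase that comes to 29.4 kcal/mol. Here, in electronic energy in the gas phase, the change from B3LYP-D3(BJ)/def2-SVP to B3LYP/6-31G(d)//B3LYP-D3(BJ)/def2-SVP raises the barrier, counted from the separated molecules, by 15.8 kcal/mol. Its value for the whole step is a reaction energy in electronic energy between the separate, relaxed molecules of the two sides at B3LYP/6-31G(d)//B3LYP-D3(BJ)/def2-SVP in the gas phase that comes to -28.6 kcal/mol.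

Two levels with a triple-zeta basis set remain. One of them gives a barrier in electronic energy above the separated molecules at PBE0-D3(BJ)/def2-TZVP//B3LYP-D3(BJ)/def2-SVP in the gas phase that comes to 15.9 kcal/mol, and in electronic energy in the gas phase, the change from B3LYP-D3(BJ)/def2-SVP to PBE0-D3(BJ)/def2-TZVP//B3LYP-D3(BJ)/def2-SVP raises the barrier, counted from the separated molecules, by 2.2 kcal/mol. The remaining level gives a barrier in electronic energy above the separated molecules at M06-2X/def2-TZVP//B3LYP-D3(BJ)/def2-SVP in the gas phase that comes to 20.8 kcal/mol. For this level, in electronic energy in the gas phase, the change from B3LYP-D3(BJ)/def2-SVP to M06-2X/def2-TZVP//B3LYP-D3(BJ)/def2-SVP raises the barrier, counted from the separated molecules, by 7.2 kcal/mol.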